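`COC(=O)[C:1](/[CH:5]=[N:6]/C)=[N+:8]=[N-:2]`

Look at the reacting atoms of the left-hand molecule and you find an ester group on C1, a methyl group on N6 and a hydrogen on C5, the carbon between them: `COC(=O)[C:1](/[CH:5]=[N:6]/C)=[N+:8]=[N-:2]>>COC(=O)[c:1]1[cH:5][n:6](C)[n:2][n:8]1`. The step drawn here, read from left to right, is a ring closure of an alpha-diazoimine to a 1,2,3-triazole. What do you have on the left? An open chain: C1 carries the diazo group, with N8 as its inner nitrogen and N2 as its outer one, and C5 links C1 to the imine nitrogen N6. Where are the formal charges? N8 bears a positive one and N2 a negative one. What do you have on the right? A neutral molecule built on a five-membered ring of two carbons and three nitrogens, the triazole, with no formal charge on any atom. Which bond is new? N6-N2 forms, joining the imine nitrogen to the outer diazo nitrogen and closing the ring. Which bond is gone? In the drawing, none breaks: the change lies in the bond orders along the chain. What becomes of the imine double bond? Write the ring with localised bonds, and N6-C5 drops to a single bond. And the link between the two carbons? C5-C1 rises to a double bond, while C1-N8 drops to a single bond. In this class one molecule becomes another; for both reaction energies the reactant side's energy is taken off the product side's: a difference between the reactant and the product, each at its lowest located minimum; everything here is at B3LYP-D3(BJ)/def2-SVP in the gas phase, the geometries and harmonic frequencies too; free energies are for ideal gases at 298.15 K, each species at 1 atm. This step's reaction energy: -17.5 kcal/mol in electronic energy, -14.8 kcal/mol in free energy; the correction is +2.7 kcal/mol. +1.4 kcal/mol is the entropy term by itself: with the count of molecules unchanged, translation carries over and rotation nearly so; the rest of the correction, +1.3 kcal/mol, is zero-point energy and thermal enthalpy. Taking every class together, over 14,077 computed steps in which one molecule becomes another, none larger than 26 non-hydrogen atoms, the median correction is 0.0 kcal/mol, four in five from -1.7 kcal/mol to +2.8 kcal/mol; without a class to go by, the estimate is the electronic reaction energy itself, give or take 2.8 kcal/mol. In this class by itself 92 steps are counted: a median correction of +3.1 kcal/mol, with four in five from +2.3 kcal/mol to +3.7 kcal/mol; this step's own correction lies inside that range. For a further step of the class: add 3.1 kcal/mol to its electronic reaction energy to obtain the one in free energy; margin 0.8 kcal/mol, as far as that range reaches from the median; a margin here is on the correction alone, not on the reaction energy's own accuracy. Worked on this step, the rule by the count of molecules keeps -17.5 kcal/mol; computed: -14.8 kcal/mol; 2.7 kcal/mol apart, inside the count's margin of 2.8 kcal/mol. By the class's rule the estimate is -17.5 kcal/mol plus 3.1 kcal/mol, or -14.4 kcal/mol: a gap of 0.4 kcal/mol to the computed -14.8 kcal/mol, inside that rule's margin of 0.8 kcal/mol; on this step the class's rule is the closer of the two.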